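In `Fc1cccc(C[S:5][O:4][CH2:8][C:3]#[CH:7])c1>>Fc1cccc(C[S@:5]([CH:7]=[C:3]=[CH2:8])=[O:4])c1`, a benzyl group with a fluorine meta to its methylene sits on S5, and the second neighbour of S5 is O4. O4 in turn bears C8, a methylene carbon with two hydrogens. C8 is joined to C3, and C3 is tied by a triple bond to C7, the terminal alkyne carbon, which carries one hydrogen.

The step drawn here, read from left to right, is a [2,3]-sigmatropic rearrangement of a propargylic sulfenate to an allenyl sulfoxide.

Which part of the molecule stands outside the change? The benzyl group carries no label. Its fluorine, its ring and its methylene are drawn the same way on both sides, and its bond to S5 remains in place.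

Which bonds are made and lost? One bond forms and one breaks. C7-S5 forms, placing the sulfur on the terminal alkyne carbon. C8-O4 breaks, parting the oxygen from the methylene carbon that held it on the left.

Which bonds change their order? Three do. C3-C8 rises to a double bond, and O4-S5 rises to a double bond. C7-C3, a triple bond on the left, is a double bond on the right.

What do the reacting atoms form at the saddle point? S5, O4, C8, C3 and C7 form a ring of five atoms there.

What is new in the product? S5 now bears a doubly bonded oxygen and the alkenyl carbon C7 beside its benzyl group, and it is a stereocentre, drawn with one configuration. C7, C3 and C8 make up an allene, with C3 at its centre and C8 as its terminal methylene.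

Both barriers are electronic energies in the gas phase, counted from the reactant at its lowest located minimum, on geometries from B3LYP-D3(BJ)/def2-SVP.

This step's barrier is 23.7 kcal/mol at B3LYP/def2-SVP and 21.6 kcal/mol at B3LYP-D3(BJ)/def2-SVP: it moves by -2.1 kcal/mol. The class's own record, 65 steps computed alike: a median move of -2.3 kcal/mol, eight of ten from -4.0 kcal/mol to -0.8 kcal/mol: this step lies inside that span. What to allow for on a next step of this class computed alike: 1.7 kcal/mol around the barrier at B3LYP/def2-SVP with the class's median added, as in eight of ten or more of these steps. For this step the sum is 21.4 kcal/mol and the barrier at B3LYP-D3(BJ)/def2-SVP 21.6 kcal/mol: 0.2 kcal/mol apart, within the allowance; taken as it is, the barrier at B3LYP/def2-SVP misses that at B3LYP-D3(BJ)/def2-SVP by 2.1 kcal/mol; this step is itself among the 65 steps counted.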